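Question: for the fragmentation `N[C:6](=O)[CH:8](O)[CH3:4]>>O[CH:8]=[CH2:4].N[CH:6]=O`, how high is the barrier above the reactant, and where between the two sides does the transition state stand? The answer is wanted in the following convention. The RGD1 data set reports no path followed from this saddle point at a DFT level; it assigned the saddle point to this reaction with a trained classifier. The saddle point and the energies are the set's: electronic energies at B3LYP-D3/TZVP in the gas phase, each side as the set optimised it, each molecule on its own. Ours, at B3LYP-D3(BJ)/def2-SVP on the set's geometries, are the bond orders (Wiberg, IAO basis) and the IAO charges.

Solution. Read the drawn structures side by side. In the reactant, H4 sits on the methyl carbon C4, and the carbinol carbon C8 is bonded to the amide carbon C6. In the products, the former H4 sits on C6. The bond C6-H4 forms, C4-H4 breaks and C8-C6 breaks, while C8-C4 rises to a double bond. One product is an enol, the other an amide that carries the new hydrogen. The reacting atoms C4, H4, C6 and C8 form a ring of four atoms at the transition state.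

The forecaster reasoned that a hydrogen bridging two carbons in so small a ring would be badly aligned with the bonds it serves. It thought the hydroxyl group and the amide group could help only a little, so a costly step was expected. The forecaster pictured the carbon-carbon bond as stretched well beyond a single bond at the saddle point, and it expected the new bond to hydrogen to be clearly elongated there.

How high is the climb? The computed saddle point stands at a barrier of 95.9 kcal/mol above the reactant. On this energy, the blind forecast of 74.0 kcal/mol for the barrier was 21.9 kcal/mol too low. The two sides differ by a reaction energy that comes to 27.6 kcal/mol. The back reaction has a reverse barrier above the separate products that comes to 68.3 kcal/mol.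

How do the changing bonds look? The optimised structure has 1.22 Å for C6-H4 and 1.57 Å for C4-H4 and 1.74 Å for C8-C6 at the transition state. The forecast of 1.45 Å for C6-H4 was 0.23 Å too long. For the carbon-carbon distance, the forecast of 2.15 Å for C8-C6 was 0.41 Å too long. In bond order, C8-C6 stands at 32% of its change in bond order, and on average the three forming and breaking bonds stand at 57% of their change in bond order. As to position, this is a central transition state.

Answer: a barrier of 95.9 kcal/mol above the reactant at B3LYP-D3/TZVP; a central transition state.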